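`C[S@](=O)[CH2:4][CH2:2][O:3][C:5](C)=[O:1]`

Two bonds have to break, H4-C4 and C2-O3, and one has to form, H4-O1. In the reactant `C[S@](=O)[CH2:4][CH2:2][O:3][C:5](C)=[O:1]` the carbon C4 carries the methylsulfinyl group and the hydrogen H4, and its neighbour C2 is bound through O3 to the acetyl carbon C5, whose carbonyl oxygen is O1. The products are acetic acid `C[C:5](=[O:3])[OH:1]` and the vinyl sulfoxide `[CH2:2]=[CH:4][S@](C)=O`. The drawn structures show the rest of the bookkeeping. C4-C2 rises to a double bond. O3-C5 rises to a double bond. C5-O1 drops to a single bond. The two oxygen atoms of the acetate thus exchange their roles: the former carbonyl oxygen ends as the hydroxyl oxygen of the acid, and the former ester oxygen ends as its carbonyl oxygen. At the transition state the reacting atoms H4, C4, C2, O3, C5 and O1 form a ring of six atoms, so the hydrogen is handed over within one molecule and no second partner is needed. How high does this saddle point lie above the reactant, and how does the answer depend on the way the energy is evaluated? A convention comes before any number: unless something else is named, an energy here is an electronic energy at ωB97M-V/def2-TZVP on geometries from B3LYP-D3(BJ)/def2-SVP in the gas phase, and a barrier is counted from the reactant at its lowest located minimum. Under this convention the elimination has a barrier of 48.0 kcal/mol in electronic energy above the reactant at its lowest located minimum at ωB97M-V/def2-TZVP//B3LYP-D3(BJ)/def2-SVP in the gas phase. The same saddle point receives other values when only the method for the energy is exchanged: keeping the structures of the saddle point and of the minima on both sides as B3LYP-D3(BJ)/def2-SVP gave them, the barrier in electronic energy above the reactant at its lowest located minimum in the gas phase is 45.1 kcal/mol at B3LYP-D3(BJ)/def2-SVP, 49.6 kcal/mol at M06-2X/def2-TZVP, 45.4 kcal/mol at PBE0-D3(BJ)/def2-TZVP, 48.9 kcal/mol at ωB97X-D/def2-TZVP and 48.0 kcal/mol at ωB97M-V/def2-TZVP. Each of these values can be set against that of the level used for the geometries. For the first functional, in electronic energy in the gas phase, the change from B3LYP-D3(BJ)/def2-SVP to M06-2X/def2-TZVP//B3LYP-D3(BJ)/def2-SVP raises the barrier, counted from the reactant at its lowest located minimum, by 4.4 kcal/mol. For the second, in electronic energy in the gas phase, the change from B3LYP-D3(BJ)/def2-SVP to PBE0-D3(BJ)/def2-TZVP//B3LYP-D3(BJ)/def2-SVP moves the barrier, counted from the reactant at its lowest located minimum, by 0.2 kcal/mol, which counts as about the same. For the third, in electronic energy in the gas phase, the change from B3LYP-D3(BJ)/def2-SVP to ωB97X-D/def2-TZVP//B3LYP-D3(BJ)/def2-SVP raises the barrier, counted from the reactant at its lowest located minimum, by 3.8 kcal/mol. What does a surrounding medium do to the same quantity? With the continuum of the aromatic solvent, going from the gas phase to a conductor-like polarizable continuum model of toluene at B3LYP-D3(BJ)/def2-SVP, in electronic energy, moves the barrier, counted from the reactant at its lowest located minimum, by 0.9 kcal/mol, which counts as about the same. With the nitrile solvent, going from the gas phase to a conductor-like polarizable continuum model of acetonitrile at B3LYP-D3(BJ)/def2-SVP, in electronic energy, raises the barrier, counted from the reactant at its lowest located minimum, by 1.7 kcal/mol.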